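`CC[C:8]#[N+:6][N-:5]C.N#C/[CH:7]=[CH:1]/C#N`

The ring in which the bonds change has five members: C8, N6 and N5 of `CC[C:8]#[N+:6][N-:5]C`, and C7 and C1 of `N#C/[CH:7]=[CH:1]/C#N`. In the first molecule C8 carries an ethyl group and is drawn with a triple bond to N6, which bears a formal positive charge; N6 is joined to N5, which bears a formal negative charge and a methyl group. In the second molecule C7 and C1 are the two carbons of a double bond, each holding one cyano group and one hydrogen, the cyano groups drawn on opposite sides. The product, `CC[C:8]1=[N:6][N:5](C)[C@H:1](C#N)[C@H:7]1C#N`, is a five-membered heterocycle. Two bonds form: C8-C7 is a new bond between carbons, and N5-C1 is a new bond between nitrogen and carbon. Within the partners, C8-N6 drops to a double bond and C7-C1 drops to a single bond. The formal charges on N6 and N5 are gone in the product as drawn.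

The drawn structures leave several things open. Where along the path does the transition state lie? How far has each of the two new bonds come there? How high is the climb? And do the bond changes run in one stage or in several?

Two conventions are needed to follow the path. On the first, bond orders are Wiberg bond orders in the IAO basis. On the second, what follows is electronic energy at B3LYP-D3(BJ)/def2-SVP in the gas phase wherever nothing else is named, with each barrier counted from the complex of the two partners.

The place to begin is the reactant end of the stretch, with an eye on the two gaps across which the partners must join. In the calculation, at 1% of the stretch of the path in which the bonds change the electronic energy at B3LYP-D3(BJ)/def2-SVP in the gas phase is 1.0 kcal/mol above the complex of the two partners, with C8-C7 at 2.62 Å (bond order 0.09), N5-C1 at 2.63 Å (0.10).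

The next thing to locate is the top of the profile. According to the computed path, the transition state lies at 29% of the stretch of the path in which the bonds change. In terms of bond change, judged by how far the bond changes have come, the transition state is early. As for the two new bonds against each other, at the transition state, C8-C7 and N5-C1 are about equally far along.

Beyond the saddle point the same two distances and their bond orders remain the quantities to watch, now with the sign of the energy in view. The midpoint of the stretch is a useful place to look: at 50% of the stretch of the path in which the bonds change the electronic energy at B3LYP-D3(BJ)/def2-SVP in the gas phase is 0.9 kcal/mol below the complex of the two partners, with C8-C7 at 2.07 Å (bond order 0.49), N5-C1 at 2.18 Å (0.42). For the bond between the carbons, C8-C7 is half changed at 50% of the stretch of the path in which the bonds change; for the bond from nitrogen, N5-C1 is half changed at 57% of that stretch.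

On the question of stages, along the path the bonds change in one stage.

What remains is the height of the climb. The optimised structures yield a barrier in electronic energy above the complex of the two partners at B3LYP-D3(BJ)/def2-SVP in the gas phase that comes to 2.7 kcal/mol. Single-point energies on the same geometries yield a barrier in electronic energy above the complex of the two partners at ωB97M-V/def2-TZVP//B3LYP-D3(BJ)/def2-SVP in the gas phase that comes to 3.6 kcal/mol.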